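Groups first, straight off the drawing of `C/[N+:7]([CH2-:9])=[CH:5]\C#N.CC(=O)O[CH:1]=[CH2:8]>>CC(=O)O[C@@H:1]1[CH2:9][N:7](C)[C@H:5](C#N)[CH2:8]1`: C5 carries a cyano group and one hydrogen, N7 carries a methyl group, and C1 carries the acetoxy oxygen and one hydrogen. As drawn, from left to right, this step is a 1,3-dipolar cycloaddition of an azomethine ylide to an alkene. The ylide is `[CH2-:9]/[N+:7](C)=[CH:5]/C#N`: N7 has a formal plus charge and a double bond to C5, and its remaining neighbour is C9, a methylene end with a formal minus charge. The alkene partner is vinyl acetate, `[CH2:8]=[CH:1]OC(C)=O`, with C1 as its oxygen-bearing carbon and C8 as its terminal methylene. The product is `CC(=O)O[C@H:1]1[CH2:8][C@@H:5](C#N)[N:7](C)[CH2:9]1`, with no formal charges. It is a pyrrolidine, a saturated five-membered ring with one nitrogen. Its ring order is N7, C5, C8, C1, C9, then back to N7. Two bonds are new on the product side: C5-C8 and C9-C1. C8-C1 drops to a single bond. The double bond from N7 to C5 is gone from the drawing as well, and N7 is now a neutral amine nitrogen. C1 and C5 are the two stereocentres of the product, with the acetoxy group on C1, the cyano group on C5, and C8 as the methylene between them. A reaction energy is the difference between the separate, relaxed molecules of the two sides; the geometries come from B3LYP-D3(BJ)/def2-SVP and stay the same at both levels; electronic energies in the gas phase are used throughout. At B3LYP-D3(BJ)/def2-SVP this step's reaction energy is -58.7 kcal/mol; at ωB97M-V/def2-TZVP it is -65.9 kcal/mol, a shift of -7.2 kcal/mol. In this class, with 449 steps counted, the shift has its median at -6.9 kcal/mol; -8.5 kcal/mol to -5.0 kcal/mol holds eight of ten; this step, one of those counted, lies inside that span. With a further step of this class in hand, the reaction energy at ωB97M-V/def2-TZVP is estimated as the one at B3LYP-D3(BJ)/def2-SVP less 6.9 kcal/mol, with a margin of 1.9 kcal/mol, as far as that span reaches from the median; what the margin covers is the shift's spread among the counted steps, not the error of either level. This step by the rule: -58.7 kcal/mol less 6.9 kcal/mol comes to -65.6 kcal/mol, where ωB97M-V/def2-TZVP gives -65.9 kcal/mol, a gap of 0.3 kcal/mol, inside the margin.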